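Which bonds between labelled atoms have to be made and broken in `CC(C)[C:9]#[N+:2][O-:6].C/[CH:5]=[CH:3]/[N+](=O)[O-]>>CC(C)[C:9]1=[N:2][O:6][C@H:3]([N+](=O)[O-])[C@H:5]1C`?

As drawn, from left to right, this step is a 1,3-dipolar cycloaddition of a nitrile oxide to an alkene.

Two bonds form, C9-C5 and O6-C3. No bond breaks as drawn: no atom leaves, and every atom of the two molecules ends up in the one product.

What does the first molecule bring to these bonds? The nitrile oxide `CC(C)[C:9]#[N+:2][O-:6]` holds a chain of three atoms, C9, N2 and O6. C9 carries the isopropyl group and is joined to N2 by a triple bond. N2 carries a formal positive charge and O6, bonded to N2, a formal negative charge. The two ends of this chain, C9 and O6, take up the new bonds, and N2 in the middle takes up none.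

What does the second molecule bring? The alkene `C/[CH:5]=[CH:3]/[N+](=O)[O-]` brings the double bond C5-C3. C5 bears the methyl group and a hydrogen, C3 bears the nitro group and a hydrogen, and the two groups stand trans across the double bond as drawn.

Which end meets which? C9 bonds to C5, the carbon with the methyl group, and O6 bonds to C3, the carbon with the nitro group. At the saddle point the reacting atoms C9, N2, O6, C3 and C5 form a ring of five atoms.

What becomes of the multiple bonds? C9-N2 drops to a double bond, and C5-C3 drops to a single bond.

What is new in the product? `CC(C)[C:9]1=[N:2][O:6][C@H:3]([N+](=O)[O-])[C@H:5]1C` holds a ring of five atoms, closed by C9-C5 and O6-C3, with the isopropyl group on C9, the nitro group on C3 and the methyl group on C5.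

Counted from the separated molecules; in this class two molecules meet at the saddle point; all at B3LYP-D3(BJ)/def2-SVP, geometries and harmonic frequencies too, as ideal gases at 298.15 K and 1 atm each. Added here are the changes in zero-point energy and thermal enthalpy and the entropy term, which is minus the temperature times the change in entropy. A correction of +14.0 kcal/mol leads from 7.2 kcal/mol in electronic energy to 21.2 kcal/mol in free energy. By itself the entropy term is +13.6 kcal/mol: two molecules that moved freely are one unit at the saddle point, and that motion is now vibration. Over 1,460 counted reactions of the class: a median of +13.2 kcal/mol, +11.6 kcal/mol to +14.5 kcal/mol for four in five; here it lies inside that range. Among these reactions a correction of +13.2 kcal/mol brought the electronic barrier to the one in free energy, within a margin of 1.6 kcal/mol, in at least four cases in five. For this reaction the sum is 20.4 kcal/mol, the computed barrier 21.2 kcal/mol: a gap of 0.8 kcal/mol, inside the margin.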